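`CC[C:4](CC)([CH2:6]C#N)[Se@@:5](C)=[O:8]`

What can be read off before anything is computed? The starting structure is `CC[C:4](CC#N)([CH2:3]C)[Se@:5](C)=[O:8]`. In this drawing C4 bears Se5, two ethyl groups and a cyanomethyl group, and Se5 bears a methyl group and O8. C3 is the methylene of one ethyl group, and it carries H3. The methylene of the cyanomethyl group is labelled C6 in `CC[C:4](CC)([CH2:6]C#N)[Se@@:5](C)=[O:8]`, where it carries H6. The cyano group therefore stands one carbon away from C4, on C6.

Which bonds have to change on each path? Path 2 is drawn as `CC[C:4](CC#N)([CH2:3]C)[Se@:5](C)=[O:8]>>CC/[C:4](CC#N)=[CH:3]\C.C[Se:5][OH:8]`. H3 passes from C3 to O8: H3-O8 forms, while H3-C3 and C4-Se5 break. C3-C4 rises to a double bond and Se5-O8 drops to a single bond. At the transition state of path 2 the reacting atoms form a ring of five atoms.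

Path 1 is drawn as `CC[C:4](CC#N)([CH2:3]C)[Se@@:5](C)=[O:8]>>CC/[C:4](CC#N)=[CH:3]/C.C[Se:5][OH:8]`. The bonds have the same labels, and its reactant, `CC[C:4]([CH2:3]C)([CH2:6]C#N)[Se@@:5](C)=[O:8]`, has Se5 drawn with the opposite sense. The reactants drawn for these two paths are mirror images, but the hand is arbitrary: either enantiomer can take any of the paths. What separates the two paths by name is the alkene. In `C/[CH:3]=[C:4](\CC)CC#N` the methyl group on C3 stands on the same side of the double bond as the ethyl group, and in `C/C=C(/CC)CC#N` it stands on the same side as the cyanomethyl group.

Path 3 is drawn as `CC[C:4](CC)([CH2:6]C#N)[Se@@:5](C)=[O:8]>>CC[C:4](CC)=[CH:6]C#N.C[Se:5][OH:8]`. Here H6-O8 forms, H6-C6 and C4-Se5 break, and the alkene `CCC(=CC#N)CC` has its double bond right beside the cyano group. All three paths also release `C[Se]O`.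

What might one look for in these structures? The forecaster reasoned that the cyano group would stabilise the carbon giving up its hydrogen on path 3. It expected the forming double bond to be conjugated with that group, and it judged that path 3 would have the lowest barrier. The forecaster argued that the methyl group on C3 would eclipse the cyanomethyl group on path 1 and the ethyl group on path 2. The forecaster thought that a cyanomethyl group would be slimmer than an ethyl group, and it expected path 1 to lie slightly below path 2, with both above path 3.

The level is ωB97M-V/def2-TZVP//B3LYP-D3(BJ)/def2-SVP in the gas phase, the energies are given in electronic energy and a barrier is counted from the reactant at its lowest located minimum, unless something else is named. Now the sequence of the barriers: the blind forecast that the barriers would rise in the order path 3, path 1 and path 2 does not hold: in rising order of the barrier in electronic energy above the reactant at its lowest located minimum at ωB97M-V/def2-TZVP//B3LYP-D3(BJ)/def2-SVP in the gas phase: path 3, 20.8 kcal/mol; path 2, 26.7 kcal/mol; path 1, 28.2 kcal/mol.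

How large is the gap between the two kinds of hydrogen? The barrier in electronic energy above the reactant at its lowest located minimum at ωB97M-V/def2-TZVP//B3LYP-D3(BJ)/def2-SVP in the gas phase of path 2 lies 5.9 kcal/mol above that of path 3. Path 3 is favoured over path 2, of the paths computed. Set against path 1, the barrier in electronic energy above the reactant at its lowest located minimum at ωB97M-V/def2-TZVP//B3LYP-D3(BJ)/def2-SVP in the gas phase of path 3 lies 7.4 kcal/mol below that of path 1.

Do the separated products differ as well? In rising order of the reaction energy in electronic energy between the separate, relaxed molecules of the two sides at ωB97M-V/def2-TZVP//B3LYP-D3(BJ)/def2-SVP in the gas phase: path 3, -1.7 kcal/mol; path 2, 1.6 kcal/mol, and path 1, 1.9 kcal/mol, about the same.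

A barrier alone says nothing about the bonds, and those have to be looked at next. Bond orders are Wiberg bond orders in the IAO basis and charges are IAO charges, at B3LYP-D3(BJ)/def2-SVP. The transition state is central in all three paths. What is happening to the moving hydrogen? H3-C3 has made 45% of its change in bond order at the transition state of path 2, and H3-O8 has made 42% of its change in bond order. At the transition state of path 2, H3-C3 and H3-O8 are about equally far along. H3-C3 has made 43% of its change in bond order at the transition state of path 1, and H3-O8 has made 41% of its change in bond order. H3-C3 and H3-O8 are about equally far along at the transition state of path 1. H6-C6 has made 49% of its change in bond order at the transition state of path 3, and H6-O8 has made 48% of its change in bond order. H6-C6 and H6-O8 are about equally far along at the transition state of path 3.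

And C4-Se5? In rising order of the share of its change in bond order that C4-Se5 has made at the transition state: path 3, 33%; path 1, 48%, and path 2, 49%, about the same. C4-Se5 and H3-C3 are about equally far along at the transition state of path 2, and H6-C6 is further along than C4-Se5 at the transition state of path 3.

Where does the charge sit? The carbon bonded to the moving hydrogen shows C3 with a charge of -0.27 e at the transition state of path 2, C3 with a charge of -0.27 e at the transition state of path 1 and C6 with a charge of -0.35 e at the transition state of path 3. The oxygen receiving that hydrogen shows O8 with a charge of -0.72 e at the transition state of path 2, O8 with a charge of -0.72 e at the transition state of path 1 and O8 with a charge of -0.71 e at the transition state of path 3. For the selenium atom, in rising order of the charge on Se5 at the transition state: path 2, 0.67 e, and path 1, 0.68 e, about the same; path 3, 0.77 e.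

One check remains: how much do these barriers hang on the method? The method that optimised the geometries gives a barrier of 18.8 kcal/mol in electronic energy above the reactant at its lowest located minimum at B3LYP-D3(BJ)/def2-SVP in the gas phase on path 2. Beside it stands a barrier of 19.8 kcal/mol in electronic energy above the reactant at its lowest located minimum at B3LYP-D3(BJ)/def2-SVP in the gas phase on path 1. The third figure is a barrier of 14.3 kcal/mol in electronic energy above the reactant at its lowest located minimum at B3LYP-D3(BJ)/def2-SVP in the gas phase on path 3.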